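`C[N+:5](=[CH2:8])[N-:9]C(=O)C(F)(F)F.COC[CH:2]=[CH2:4]>>COC[C@H:2]1[N:9](C(=O)C(F)(F)F)[N:5](C)[CH2:8][CH2:4]1`

`C[N+:5](=[CH2:8])[N-:9]C(=O)C(F)(F)F.COC(=O)[CH:2]=[CH2:4]>>COC(=O)[C@H:2]1[N:9](C(=O)C(F)(F)F)[N:5](C)[CH2:8][CH2:4]1`

The pair shown is made of two reactions of a single class: each time, from left to right as drawn, a 1,3-dipolar cycloaddition of an azomethine imine to an alkene.

The single change between the two structures is the group on C2: a methoxymethyl group in the methoxymethyl member, a methoxycarbonyl group in the methoxycarbonyl member. The left-hand side of each reaction holds two separate molecules. One is the same azomethine imine in both: C8, a methylene carbon, is double-bonded to N5, which bears a methyl group and a positive formal charge, and N5 is bonded to N9, which bears a trifluoroacetyl group and a negative formal charge. The other is a monosubstituted alkene with the double bond C4-C2, C4 being its methylene end. The right-hand side of each reaction is one molecule with no formal charges and a saturated five-membered ring containing two adjacent nitrogen atoms. Its ring runs C2, N9, N5, C8, C4. Two bonds form in both reactions, C8-C4 and N9-C2. C8-N5 drops to a single bond, and C4-C2 drops to a single bond. The changed group stands directly on C2 on each side: on the left on an alkene carbon, on the right on the ring carbon that carries the new bond to N9. Its attached atom is a methylene carbon bearing the methoxy oxygen in the methoxymethyl member, and a carbonyl carbon bearing both ester oxygens in the methoxycarbonyl member.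

The reaction energies compared are electronic ones, from the single level B3LYP-D3(BJ)/def2-SVP; right-hand side less left-hand side, taken between the separate, relaxed molecules of the two sides: that is either member's reaction energy; reaction energies are ranked with their signs, the more negative being the lower, and not ranked at 1.0 kcal/mol or less apart; structures are not part of the comparison: reactants and products are the gas-phase ones in both media.

Taken in the gas phase, the reaction energy is -48.6 kcal/mol in the methoxymethyl member's case and -44.9 kcal/mol in the methoxycarbonyl member's, so that the methoxymethyl member lies 3.7 kcal/mol lower.

The methoxymethyl member's reaction energy in a conductor-like polarizable continuum model of acetonitrile amounts to -43.5 kcal/mol, the methoxycarbonyl member's to -40.0 kcal/mol: a difference of 3.5 kcal/mol, and the methoxymethyl member lies lower.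

Subtracting the methoxymethyl member's reaction energy from the methoxycarbonyl member's gives the energy of a formal exchange: the methoxycarbonyl member's reaction forwards, the methoxymethyl member's backwards.

Putting the conductor-like model of acetonitrile in place of the gas phase shifts the methoxymethyl member's reaction energy by +5.1 kcal/mol and the methoxycarbonyl member's by +4.9 kcal/mol; the difference was +3.7 kcal/mol and becomes +3.5 kcal/mol: a change of 0.2 kcal/mol.

From 303 reactions of this class 288 pairs were formed and counted: the median shift of a reaction energy is 5.5 kcal/mol in size, the median change of a difference 0.8 kcal/mol; eight in ten differences change by 1.6 kcal/mol or less; a lower member can be named in the gas phase in 200 pairs: in the conductor-like model of acetonitrile the same member is lower in 165, the other in 3, and the call is too close in 32; this pair is one of the pairs counted for the class.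

For one more pair from the class, carry the difference in the gas phase over unchanged; eight times out of ten the difference in the conductor-like model of acetonitrile lies within 1.6 kcal/mol of that; the lower member stays the lower in 165 of 200 pairs that can be ranked; a difference changes by 0.8 kcal/mol in the median, a reaction energy on its own shifts by 5.5 kcal/mol: at least twice as much; agreement between the two settings is counted; the accuracy of the continuum model is a separate matter.

In this pair the difference changes by 0.2 kcal/mol, within the rule's 1.6 kcal/mol; the methoxymethyl member stays the lower member, in the gas phase and in the conductor-like model of acetonitrile.

How often such an estimate holds was counted on some computed cases of the class; for further cases it may hold less often.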